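The bonds to be made and broken can be read from the reaction as drawn, `CCC[C:4]1=[CH:3][CH:1]=[CH:5][C@@H:7]1[B:2](C)C>>CCC[C@@:4]1([B:2](C)C)[CH:3]=[CH:1][CH:5]=[CH:7]1`: B2-C4 forms and B2-C7 breaks. As drawn, from left to right, this step is a [1,5]-sigmatropic shift of a boryl group around a cyclopentadiene ring. The reactant has a five-membered carbon ring whose atoms run C4, C3, C1, C5, C7 and back to C4. Two double bonds stand in this ring as drawn, C4-C3 and C1-C5, and the single bond C3-C1 joins them. C7 is the one saturated ring atom. It carries a hydrogen and the boryl group, whose boron B2 also bears two methyl groups. C7 thus has four different substituents, and the reactant is drawn with a defined configuration at that centre. C4, a direct ring neighbour of C7, carries a propyl group and no hydrogen, while C3, C1 and C5 each carry one hydrogen. The boron therefore has to pass to the adjacent ring carbon, the one that holds the propyl group. Beside the two bonds to boron, four ring bonds change in the same step. C4-C3 drops to a single bond, and so does C1-C5, while C3-C1 and C7-C5 each rise to a double bond. In the product, C4 is the saturated ring atom and bears the propyl and boryl groups, and C7 is a doubly bonded ring carbon that keeps its hydrogen. The five-membered ring stays intact, and the two methyl groups stay on B2. Both barriers are electronic energies in the gas phase, counted from the reactant at its lowest located minimum, on geometries from B3LYP-D3(BJ)/def2-SVP. At B3LYP-D3(BJ)/def2-SVP this step's barrier is 7.4 kcal/mol, at ωB97M-V/def2-TZVP 6.6 kcal/mol: a move by -0.8 kcal/mol. Its class, 44 steps computed alike, has a median of -1.2 kcal/mol for that change, with eight of ten from -2.3 kcal/mol to -0.5 kcal/mol: this step lies inside that span. Add the class's median to a barrier at B3LYP-D3(BJ)/def2-SVP: in eight of ten or more of these steps the sum lay within 1.1 kcal/mol of the barrier at ωB97M-V/def2-TZVP; on a next step of the class allow for as much. On this step itself 7.4 kcal/mol with the median added gives 6.2 kcal/mol, 0.4 kcal/mol from the 6.6 kcal/mol at ωB97M-V/def2-TZVP: within that allowance; taken as it is, the barrier at B3LYP-D3(BJ)/def2-SVP misses that at ωB97M-V/def2-TZVP by 0.8 kcal/mol; this step is itself among the 44 steps counted.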